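`C[C:4]1=[N+:7]([O-:8])CCC1.C/[CH:3]=[CH:1]/C(F)(F)F`

The bonds to be made are C4-C1 and O8-C3, in the reaction `C[C:4]1=[N+:7]([O-:8])CCC1.C/[CH:3]=[CH:1]/C(F)(F)F>>C[C@@:4]12CCC[N:7]1[O:8][C@@H:3](C)[C@@H:1]2C(F)(F)F`. Two bonds form, and the drawing shows no bond that breaks outright. C4-N7 drops to a single bond, and C1-C3 drops to a single bond.

The nitrone `C[C:4]1=[N+:7]([O-:8])CCC1` carries a methyl group on C4. A chain of three methylene carbons closes its ring from N7 back to C4. N7 bears O8, and the drawing places a positive formal charge on N7 and a negative formal charge on O8. The alkene `C/[CH:3]=[CH:1]/C(F)(F)F` has a methyl group on C3 and a trifluoromethyl group on C1, and these two groups are drawn trans. C3 and C1 each carry one hydrogen, and each keeps it in the drawn product.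

C4-C1 and O8-C3 join the two molecules at both ends, so a new ring closes on the old one, and the two rings share C4-N7. In the drawn product, O8 stands between N7 and C3, and neither N7 nor O8 carries a formal charge. C4 now holds its methyl group, N7, a ring methylene carbon and C1. C4, C3 and C1 are drawn as stereocentres. The transition state treated in this discussion has the exo shape. Endo and exo go by the alkene's methyl group here, and not by its trifluoromethyl group.

As drawn, from left to right, this step is a 1,3-dipolar cycloaddition of a nitrone to an alkene.

The path runs in one stage. Throughout this discussion, the level is B3LYP-D3(BJ)/def2-SVP in the gas phase, the energies are given in electronic energy and a barrier is counted from the complex of the two partners, unless something else is named. For the changing bonds, the bond orders are of Wiberg's kind, in the IAO basis.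

Along the path, the pairs of atoms to watch are C4 with C1 and O8 with C3. In the calculation, 24% into the stretch of the path in which the bonds change, the electronic energy at B3LYP-D3(BJ)/def2-SVP in the gas phase stands at 10.9 kcal/mol above the complex of the two partners; C4-C1 is 2.60 Å long (bond order 0.10), O8-C3 is 2.25 Å long (0.16).

Where does the transition state lie? The transition state lies at 53% of the stretch of the path in which the bonds change.

How high does it stand? The calculation gives a 17.0 kcal/mol barrier at B3LYP-D3(BJ)/def2-SVP in the gas phase, in electronic energy, above the complex of the two partners. Beside it stands a 19.4 kcal/mol barrier at ωB97M-V/def2-TZVP//B3LYP-D3(BJ)/def2-SVP in the gas phase, in electronic energy, above the complex of the two partners.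

The same two pairs, C4 with C1 and O8 with C3, can now be read at the saddle point. There, 53% into the stretch of the path in which the bonds change, the electronic energy at B3LYP-D3(BJ)/def2-SVP in the gas phase stands at 17.0 kcal/mol above the complex of the two partners; C4-C1 is 2.25 Å long (bond order 0.37), O8-C3 is 1.93 Å long (0.45).

The path goes on beyond the point at 53% of that stretch: the energy there is still 31.5 kcal/mol above the minimum at the product end of the path. The step comes out with a -14.5 kcal/mol reaction energy at B3LYP-D3(BJ)/def2-SVP in the gas phase, in electronic energy, between the minima at the two ends of the path.

Is the transition state early, central or late? Early or late is judged here by the bond orders: on average the two forming bonds have come 43% of their way at the transition state (early under 40%, late over 60%), which makes it central; the place on the way, in per cent of the stretch, is a second measure.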